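Let us put the step on the board: `C[C:9]1=[C:8](c2cccc([N+](=O)[O-])c2)[CH2:5][C:6](=O)[O:2][CH2:7]1>>C[C:9]([C:8](c1cccc([N+](=O)[O-])c1)=[CH2:5])=[CH2:7].O=[C:6]=[O:2]`. On the left, C9 carries a methyl group, and C8 carries a phenyl ring with a nitro group in the meta position. C8 and C9 are joined by the ring's double bond. C5 is a methylene group between C8 and the carbonyl carbon C6. C7 is a methylene group between C9 and the ring oxygen O2, and O2 is bonded to C6. The ring has six members.

Now we read across the arrow. Two bonds have to break, C5-C6 and C7-O2. On the right, C5-C8 rises to a double bond, C9-C7 rises to a double bond, and C8-C9 drops to a single bond. O2-C6 rises to a double bond in the departing molecule.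

As drawn, from left to right, this step is a retro-hetero-Diels-Alder loss of carbon dioxide from a 3,6-dihydro-2-pyranone to a diene.

We optimise the saddle point and the minima on both sides at B3LYP-D3(BJ)/def2-SVP in gas phase, and every other level we use is a single point on those structures. How high is the saddle point at each level? What reaction energy goes with it? How far does each barrier stand from the value at the level of the structures?

What follows is electronic energy at B3LYP-D3(BJ)/def2-SVP in the gas phase wherever nothing else is named, with each barrier counted from the reactant at its lowest located minimum. The calculation finds a barrier of 38.6 kcal/mol in electronic energy above the reactant at its lowest located minimum at B3LYP-D3(BJ)/def2-SVP in the gas phase, along with a reaction energy in electronic energy between the separate, relaxed molecules of the two sides at B3LYP-D3(BJ)/def2-SVP in the gas phase that comes to 3.9 kcal/mol.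

Next comes another basis set, with the dispersion term switched off. This single point gives a barrier of 38.8 kcal/mol in electronic energy above the reactant at its lowest located minimum at B3LYP/6-31G(d)//B3LYP-D3(BJ)/def2-SVP in the gas phase, with a reaction energy in electronic energy between the separate, relaxed molecules of the two sides at B3LYP/6-31G(d)//B3LYP-D3(BJ)/def2-SVP in the gas phase that comes to 0.3 kcal/mol. Set against B3LYP-D3(BJ)/def2-SVP, B3LYP/6-31G(d)//B3LYP-D3(BJ)/def2-SVP moves the barrier, counted from the reactant at its lowest located minimum, by 0.2 kcal/mol, which counts as about the same, both in electronic energy in the gas phase.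

Now the dispersion term goes back on, and the basis set stays. On the board we write a barrier of 37.2 kcal/mol in electronic energy above the reactant at its lowest located minimum at B3LYP-D3(BJ)/6-31G(d)//B3LYP-D3(BJ)/def2-SVP in the gas phase, and beside it a reaction energy in electronic energy between the separate, relaxed molecules of the two sides at B3LYP-D3(BJ)/6-31G(d)//B3LYP-D3(BJ)/def2-SVP in the gas phase that comes to 4.5 kcal/mol. Set against B3LYP-D3(BJ)/def2-SVP, B3LYP-D3(BJ)/6-31G(d)//B3LYP-D3(BJ)/def2-SVP lowers the barrier, counted from the reactant at its lowest located minimum, by 1.4 kcal/mol, both in electronic energy in the gas phase.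

We turn to a level that differs in both functional and basis set. Here we have a barrier of 45.2 kcal/mol in electronic energy above the reactant at its lowest located minimum at M06-2X/6-311+G(d,p)//B3LYP-D3(BJ)/def2-SVP in the gas phase, with a reaction energy in electronic energy between the separate, relaxed molecules of the two sides at M06-2X/6-311+G(d,p)//B3LYP-D3(BJ)/def2-SVP in the gas phase that comes to 2.7 kcal/mol. Set against B3LYP-D3(BJ)/def2-SVP, M06-2X/6-311+G(d,p)//B3LYP-D3(BJ)/def2-SVP raises the barrier, counted from the reactant at its lowest located minimum, by 6.6 kcal/mol, both in electronic energy in the gas phase.

One more functional remains, and it returns to the basis set of the optimisation. The board now carries a barrier of 46.5 kcal/mol in electronic energy above the reactant at its lowest located minimum at ωB97X-D/def2-SVP//B3LYP-D3(BJ)/def2-SVP in the gas phase, with a reaction energy in electronic energy between the separate, relaxed molecules of the two sides at ωB97X-D/def2-SVP//B3LYP-D3(BJ)/def2-SVP in the gas phase that comes to 7.5 kcal/mol. Set against B3LYP-D3(BJ)/def2-SVP, ωB97X-D/def2-SVP//B3LYP-D3(BJ)/def2-SVP raises the barrier, counted from the reactant at its lowest located minimum, by 7.9 kcal/mol, both in electronic energy in the gas phase.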